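The forecaster could see the two drawn structures, the bonds that change, the level and the medium; it could see no number of the calculation. The reactant `CC[C@H:4]([CH2:8][CH:2]=[CH2:6])[CH:1]=[CH2:5]` is a chain with two terminal double bonds, C1-C5 and C6-C2, linked through the single bond C8-C4. C4 also carries an ethyl group. In the product `CC/[CH:4]=[CH:1]\[CH2:5][CH2:6][CH:2]=[CH2:8]` the ends C6 and C5 are joined. Read off the structures, C6-C5 forms and C8-C4 breaks. C2-C8 rises to a double bond, and C4-C1 rises to a double bond. C6-C2 drops to a single bond, and C1-C5 drops to a single bond. The six reacting carbons make up a ring of six atoms at the transition state, and its shape is a chair.

The forecaster reasoned that the two sigma bonds would change in one cyclic shift, with both double bonds moving along by one position. It reasoned that the cis geometry of the new C4-C1 double bond would put the ethyl group in the pseudoaxial position of the chair. That placement was expected to add something to the barrier that an unsubstituted diene would need. The forecaster argued that an alkyl group should stabilize radical or cationic character on the carbon that bears it, and that such character would develop where the old bond is being cut. On the lengths, it therefore expected C8-C4 to be stretched further than C6-C5 at the saddle point. The forecaster thought that the bond orders of the two sigma bonds would stand about midway between their end values, so it expected a central transition state. For the barrier, the forecaster assumed that an unactivated diene of this kind would need a considerable free energy in the gas phase, and that the axial ethyl group would come on top.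

The geometry comes next. The calculation starts from a C8-C4 distance of 1.56 Å at the reactant end of the path and ends with a C6-C5 distance of 1.55 Å at the product end of the path. Between these ends, the calculation gives 2.11 Å for C6-C5 and 2.12 Å for C8-C4 at the transition state. For what follows, the charges are IAO charges and the bond orders are of Wiberg's kind, in the IAO basis, at B3LYP-D3(BJ)/def2-SVP. The calculation gives a bond order of 0.46 for C6-C5 at the transition state and a bond order of 0.45 for C8-C4. Around the ring, the four remaining bonds show a bond order of 1.44 for C2-C8, a bond order of 1.41 for C4-C1 and a bond order of 1.45 for C6-C2, with a bond order of 1.45 for C1-C5. As a measure of position, on average the two forming and breaking bonds stand at 50% of their change in bond order. The calculation also gives a synchronicity of 0.93 at the transition state, and the path has a single stage.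

The height of the saddle point remains; the level is ωB97M-V/def2-TZVP//B3LYP-D3(BJ)/def2-SVP in the gas phase and the energies are given in free energy (low modes after Grimme, 1 M), unless something else is named; a barrier is counted from the reactant at its lowest located minimum. The calculation gives a 39.4 kcal/mol barrier in free energy (low modes after Grimme, 1 M) above the reactant at its lowest located minimum at ωB97M-V/def2-TZVP//B3LYP-D3(BJ)/def2-SVP in the gas phase. Across the whole step it gives a reaction energy of -0.4 kcal/mol in free energy (low modes after Grimme, 1 M) between the separate, relaxed molecules of the two sides at ωB97M-V/def2-TZVP//B3LYP-D3(BJ)/def2-SVP in the gas phase.

The guesses can now be taken one at a time. On the new bond, the blind forecast of 1.96 Å for C6-C5 at the transition state came out 0.15 Å too short, which counts as a hit. On the old bond, the forecast of 2.08 Å for C8-C4 came out 0.04 Å too short, which counts as a hit. On the place of the saddle point along the path, the blind forecast that the transition state would be central holds: the saddle point is central. On the energy, the blind forecast of 36.5 kcal/mol for the barrier in free energy (low modes after Grimme, 1 M) above the reactant at its lowest located minimum at ωB97M-V/def2-TZVP//B3LYP-D3(BJ)/def2-SVP in the gas phase came out 2.9 kcal/mol too low.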